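I need the bonds made and broken in `CC(C)Oc1cccc[c:5]1-[c:1]1[n:8][o:2][c:7](=O)[o:9]1>>CC(C)Oc1cccc[c:5]1[N:8]=[C:1]=[O:9].O=[C:7]=[O:2]`. C5-N8 forms. C5-C1 breaks. N8-O2 breaks. C7-O9 breaks. That makes one bond formed and three broken. As drawn, from left to right, this step is a loss of carbon dioxide from a dioxazolone to an isocyanate (the Lossen type).

I read the left side. C5 is a carbon of the benzene ring, and its neighbour in that ring carries the isopropoxy group. C5 is bonded to C1. C1 belongs to a five-membered ring of C1, N8, O2, C7 and O9. C7 also carries a carbonyl oxygen. Two of the bonds that break, N8-O2 and C7-O9, lie in this ring. C5-C1 lies outside it.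

Now I read the right side. C5 is bonded to N8, and C1 stands between N8 and O9. C1-O9 rises to a double bond. O2-C7 rises to a double bond. C7 leaves with O2 and its carbonyl oxygen as carbon dioxide.

That settles the structures. Energies come next. I take the saddle point and the minima on both sides as optimised at B3LYP-D3(BJ)/def2-SVP. Every other level is a single point on those structures. Three questions are open. What does going to each other level do to the barrier? How high is the barrier at each level? What is the reaction energy at each level?

What follows is electronic energy at B3LYP-D3(BJ)/def2-SVP in the gas phase wherever nothing else is named, with each barrier counted from the reactant at its lowest located minimum.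

I change the basis set alone, and set against B3LYP-D3(BJ)/def2-SVP, B3LYP-D3(BJ)/def2-TZVP//B3LYP-D3(BJ)/def2-SVP lowers the barrier, counted from the reactant at its lowest located minimum, by 4.4 kcal/mol, both in electronic energy in the gas phase. I turn to the next name on my list, and set against B3LYP-D3(BJ)/def2-SVP, PBE0-D3(BJ)/def2-TZVP//B3LYP-D3(BJ)/def2-SVP raises the barrier, counted from the reactant at its lowest located minimum, by 4.3 kcal/mol, both in electronic energy in the gas phase. One level remains, and set against B3LYP-D3(BJ)/def2-SVP, ωB97M-V/def2-TZVP//B3LYP-D3(BJ)/def2-SVP raises the barrier, counted from the reactant at its lowest located minimum, by 3.1 kcal/mol, both in electronic energy in the gas phase.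

Now I want the barriers themselves, in the same order. I begin where the geometry was found, and the saddle point has a 39.0 kcal/mol barrier in electronic energy above the reactant at its lowest located minimum at B3LYP-D3(BJ)/def2-SVP in the gas phase. My next entry is a 34.6 kcal/mol barrier in electronic energy above the reactant at its lowest located minimum at B3LYP-D3(BJ)/def2-TZVP//B3LYP-D3(BJ)/def2-SVP in the gas phase. Then I write down a 43.3 kcal/mol barrier in electronic energy above the reactant at its lowest located minimum at PBE0-D3(BJ)/def2-TZVP//B3LYP-D3(BJ)/def2-SVP in the gas phase. I close the list of barriers with a 42.1 kcal/mol barrier in electronic energy above the reactant at its lowest located minimum at ωB97M-V/def2-TZVP//B3LYP-D3(BJ)/def2-SVP in the gas phase.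

That leaves the two ends of the step: the dioxazolone on one side, the isocyanate and carbon dioxide on the other. I keep the same order of levels. The step has a reaction energy of -44.2 kcal/mol in electronic energy between the separate, relaxed molecules of the two sides at B3LYP-D3(BJ)/def2-SVP in the gas phase. My next entry is a reaction energy of -47.9 kcal/mol in electronic energy between the separate, relaxed molecules of the two sides at B3LYP-D3(BJ)/def2-TZVP//B3LYP-D3(BJ)/def2-SVP in the gas phase. Then I write down a reaction energy of -39.8 kcal/mol in electronic energy between the separate, relaxed molecules of the two sides at PBE0-D3(BJ)/def2-TZVP//B3LYP-D3(BJ)/def2-SVP in the gas phase. The list closes with a reaction energy of -41.5 kcal/mol in electronic energy between the separate, relaxed molecules of the two sides at ωB97M-V/def2-TZVP//B3LYP-D3(BJ)/def2-SVP in the gas phase.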